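`CO[B:2](OC)[C@@H:8]1[CH:3]=[CH:1][C:6](C)=[CH:4]1`

Boron atom B2 carries two methoxy groups and is bonded to C8, which also bears one hydrogen. C8 has two ring neighbours, C3 and C4, each bearing one hydrogen. C3 is drawn double to C1, and C4 is drawn double to C6, the carbon that carries the methyl group. The reactant is a five-membered carbon ring with two double bonds and one methyl substituent. Reading the labels around the ring gives C8, C3, C1, C6, C4 and back to C8. The case under discussion is drawn as `CO[B:2](OC)[C@@H:8]1[CH:3]=[CH:1][C:6](C)=[CH:4]1>>CO[B:2](OC)[C@H:3]1[CH:8]=[CH:4][C:6](C)=[CH:1]1`. Both sides hold the same groups; what differs is the attachment of boron. B2-C3 forms and B2-C8 breaks. In the drawing the ring bonds change as well: C3-C1 drops to a single bond, C6-C4 drops to a single bond, C8-C4 rises to a double bond and C1-C6 rises to a double bond. In the product C3 bears boron and one hydrogen, and C8 is drawn double to C4. Neither C1 nor C6 bears boron on either side. C6 keeps its methyl group, and B2 keeps both methoxy groups.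

The step drawn here, read from left to right, is a [1,5]-sigmatropic shift of a boryl group around a cyclopentadiene ring. The two sides of this step are mirror images of one molecule, which a drawing without stereo marks does not show: the step is degenerate.

Throughout, unless the sentence names something else, read every energy as electronic energy at B3LYP-D3(BJ)/def2-SVP in the gas phase and every barrier as measured from the minimum at the reactant end of the path. In what follows, by bond order is meant the Wiberg bond order in the IAO basis. The path is read at B2 and its two ring partners, C3 and C8. 1% into the stretch of the path in which the bonds change, the electronic energy at B3LYP-D3(BJ)/def2-SVP in the gas phase stands at 2.1 kcal/mol above the minimum at the reactant end of the path; B2-C3 is 2.31 Å long (bond order 0.09), B2-C8 is 1.61 Å long (0.85). Along the path the bonds change in one stage.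

Where does the transition state lie? The two forming and breaking bonds have made 50% of their change in bond order at the transition state, on average: by that measure (under 40% early, over 60% late) it is central; where it lies on the way, in per cent of the stretch, is another measure. Measured along the stretch, 50% of the stretch of the path in which the bonds change lies before the transition state. Attention goes back to B2 and to the carbons C3 and C8. 50% into the stretch of the path in which the bonds change, the electronic energy at B3LYP-D3(BJ)/def2-SVP in the gas phase stands at 14.3 kcal/mol above the minimum at the reactant end of the path; B2-C3 is 1.80 Å long (bond order 0.50), B2-C8 is 1.81 Å long (0.49).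

At 50% of that stretch the path is not yet at its end: the energy there lies 14.3 kcal/mol above the minimum at the product end of the path. The step has a reaction energy that comes to 0.0 kcal/mol in electronic energy between the minima at the two ends of the path at B3LYP-D3(BJ)/def2-SVP in the gas phase.

How high is the barrier between the two ends? The calculation gives a 14.3 kcal/mol barrier in electronic energy above the minimum at the reactant end of the path at B3LYP-D3(BJ)/def2-SVP in the gas phase. Beside it stands a 14.9 kcal/mol barrier in electronic energy above the minimum at the reactant end of the path at ωB97M-V/def2-TZVP//B3LYP-D3(BJ)/def2-SVP in the gas phase.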